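Student: For `COC[C:5]#[N+:1][CH2-:2].FC(F)(F)[C:9]#[N:3]>>COC[C:5]1=[N:1][CH2:2][N:3]=[C:9]1C(F)(F)F`, where does the top of the path lie between the two ends, and how high is it?

Tutor: Start with the drawing and leave the energies aside for now. As drawn, from left to right, this step is a 1,3-dipolar cycloaddition of a nitrile ylide to a cyano group. Partner A is `[CH2-:2][N+:1]#[C:5]COC`, which bears N1, C2 and C5, and partner B is `[N:3]#[C:9]C(F)(F)F`, which bears N3 and C9. Partner A is a chain of three atoms, C5, N1 and C2, with a methoxymethyl group on C5 and a methylene end at C2. N1 carries a formal plus charge and C2 a formal minus charge. Partner B has the trifluoromethyl group on C9, and C9 is triple-bonded to N3. Two bonds form, C5-C9 and C2-N3, and none breaks as drawn. The product is a five-membered ring with two nitrogen atoms in it. In the drawing, C9-N3 is a triple bond in partner B and a double bond in the product, and C5-N1 is a triple bond in partner A and a double bond in the product.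

What does the saddle point look like? The optimised structure has 2.20 Å for C5-C9 and 2.67 Å for C2-N3 at the transition state. For comparison, the path finishes with a C5-C9 distance of 1.49 Å at the product end of the path and a C2-N3 distance of 1.45 Å.

To follow the bonds along the path we need one measure: by bond order is meant the Wiberg bond order in the IAO basis, by charge the IAO charge, at B3LYP-D3(BJ)/def2-SVP. How far has each forming bond come at the transition state? The bond order of C5-C9 at the transition state, 0.27, is larger than that of C2-N3, 0.15. Among the bonds already present, the structure has C9-N3 with a bond order of 2.63 at the transition state and C2-N1 with a bond order of 1.59. C5-C9 has made 22% of its change in bond order, and C2-N3 has made 12% of its change in bond order. On average the two forming bonds stand at 17% of their change in bond order.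

Where does this put the saddle point between the two ends? The transition state is early. The path runs in two stages through a single transition state, with no minimum between them.

Which partner gives electrons to the other? Partner A has given up 0.25 e of charge at the transition state, and partner B has taken up 0.25 e of charge at the transition state. Among the frontier orbitals, the gap from the HOMO of partner B to the LUMO of partner A at B3LYP-D3(BJ)/def2-SVP, 10.4 eV, is larger than the gap from the HOMO of partner A to the LUMO of partner B at B3LYP-D3(BJ)/def2-SVP, 4.6 eV.

Now the energies. Here the level is ωB97M-V/def2-TZVP//B3LYP-D3(BJ)/def2-SVP in the gas phase, energies are told in electronic energy and a barrier is measured from the complex of the two partners, save where something else is named. What does it cost to bend each partner into shape? The electronic distortion energy of partner A at B3LYP-D3(BJ)/def2-SVP in the gas phase, 7.0 kcal/mol, and that of partner B, 7.5 kcal/mol, are about the same. Once bent, the two partners meet with an electronic interaction energy of -19.6 kcal/mol between the two distorted partners at the transition state at B3LYP-D3(BJ)/def2-SVP in the gas phase.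

How high is the top of the path? The calculation gives a barrier of 3.3 kcal/mol at ωB97M-V/def2-TZVP//B3LYP-D3(BJ)/def2-SVP in the gas phase, in electronic energy, above the complex of the two partners. And where does the step end? In the calculation it closes with a -67.8 kcal/mol reaction energy at ωB97M-V/def2-TZVP//B3LYP-D3(BJ)/def2-SVP in the gas phase, in electronic energy, between the minima at the two ends of the path.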